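The methoxy member: `CO/[CH:2]=[CH:4]/[CH:3]=[CH:9]/C.FC(F)[CH:1]=[O:8]>>CO[C@H:2]1[CH:4]=[CH:3][C@@H:9](C)[O:8][C@H:1]1C(F)F`

The methoxymethyl member: `COC/[CH:2]=[CH:4]/[CH:3]=[CH:9]/C.FC(F)[CH:1]=[O:8]>>COC[C@@H:2]1[CH:4]=[CH:3][C@H:9](C)[O:8][C@@H:1]1C(F)F`

Each of the two reactions drawn here, read from left to right, is a hetero-Diels-Alder reaction of a diene with a heterodienophile.

One change between the two structures: the group on C2. In the methoxy member, a methoxy group sits there, its oxygen bonded straight to C2. In the methoxymethyl member, a methylene carbon stands between C2 and that oxygen. The rest of the diene is the same in both: a four-carbon chain running C2, C4, C3, C9, with double bonds drawn between C2 and C4 and between C3 and C9, and a methyl group on C9. The partner in both is the same aldehyde, with its carbon-oxygen double bond between C1 and O8 and a difluoromethyl group on C1.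

Two bonds form in each reaction: C2-C1 and C9-O8. No bond is drawn as breaking outright. C2-C4, C3-C9 and C1-O8 each drop to a single bond, and C4-C3 rises to a double bond. The changed group therefore sits directly on a reacting atom, one that gains a bond. Each product is a six-membered ring of C2, C4, C3, C9, O8 and C1, with one ring oxygen and one ring double bond. It carries the methyl group on C9, the difluoromethyl group on C1, and the methoxy or methoxymethyl group on C2.

Electronic energy and the gas phase apply to every barrier here; the zero of both barriers is the separated molecules; no lower barrier is named where the two lie within 1.0 kcal/mol; both levels use one set of geometries, optimised at B3LYP-D3(BJ)/def2-SVP.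

At B3LYP-D3(BJ)/def2-SVP the barrier is 13.4 kcal/mol for the methoxy member and 9.0 kcal/mol for the methoxymethyl member; the gap is 4.4 kcal/mol, and the lower barrier is the methoxymethyl member's.

The barriers at ωB97M-V/def2-TZVP are 20.5 kcal/mol for the methoxy member and 16.0 kcal/mol for the methoxymethyl member; between the two lies a gap of 4.5 kcal/mol, the methoxymethyl member being the lower.

From B3LYP-D3(BJ)/def2-SVP to ωB97M-V/def2-TZVP the methoxy member's barrier moves by +7.1 kcal/mol and the methoxymethyl member's by +7.0 kcal/mol; the gap between the two, counted as the methoxymethyl member's barrier less the methoxy member's, changes from -4.4 kcal/mol to -4.5 kcal/mol, by 0.1 kcal/mol.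

Over 1,481 counted pairs, made of 1,344 reactions of this class, a barrier's move has a median size of 5.6 kcal/mol, a gap's move one of 0.5 kcal/mol, and eight of ten gaps move by no more than 1.1 kcal/mol; of the 1,091 pairs with a called gap at B3LYP-D3(BJ)/def2-SVP the order is the same at ωB97M-V/def2-TZVP for 994, the other way round for 2 and too close to call for 95; this pair is one of those counted.

As for a further pair of this class, the estimate of the gap at ωB97M-V/def2-TZVP is the gap at B3LYP-D3(BJ)/def2-SVP, to within 1.1 kcal/mol in eight cases of ten; a single barrier is another matter: its median move, 5.6 kcal/mol, is at least twice the gap's, 0.5 kcal/mol; the 1.1 kcal/mol comes from the spread of the gaps' moves and says nothing of the error of either level.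

For this pair the gap's move is 0.1 kcal/mol: within the 1.1 kcal/mol that covers eight cases of ten; the methoxymethyl member has the lower barrier at B3LYP-D3(BJ)/def2-SVP and at ωB97M-V/def2-TZVP alike: the order holds.

How often such an estimate holds was counted on some computed cases of the class; for further cases it may hold less often.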